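`C1C[N+:3]([O-:1])=[CH:8]C1.C[N:6]=[CH2:4]`

You have two bonds to make, C8-N6 and O1-C4, in this reaction as drawn: `C1C[N+:3]([O-:1])=[CH:8]C1.C[N:6]=[CH2:4]>>C[N:6]1[C@@H:8]2CCC[N:3]2[O:1][CH2:4]1`. As drawn, from left to right, this step is a 1,3-dipolar cycloaddition of a nitrone to an imine. What are the molecules on the left? One is a five-membered ring in which N3 and C8 are joined by a double bond and three methylene groups close the ring; O1 hangs on N3, with a negative formal charge on O1 and a positive one on N3. Its partner is an open-chain imine: C4 is a methylene end, double-bonded to N6, and N6 bears a methyl group. And on the right? You find one molecule with no formal charges, two five-membered rings sharing the C8-N3 bond, the new ring being N6, C8, N3, O1 and C4. What has to break? C8-N3 drops to a single bond, and N6-C4 drops to a single bond. At the reacting atoms, C8 bears one hydrogen and is a stereocentre in the product, and C4 bears two hydrogens.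

Both levels are run on one set of geometries, from B3LYP-D3(BJ)/def2-SVP; the comparison is of electronic energies in the gas phase; a reaction energy is the difference between the separate, relaxed molecules of the two sides. For this step the calculation gives a reaction energy of -16.2 kcal/mol at B3LYP/def2-SVP and of -22.4 kcal/mol at B3LYP-D3(BJ)/def2-SVP: the reaction energy shifts by -6.2 kcal/mol. Within the class, over 73 counted steps, the shift has a median of -7.5 kcal/mol, eight of ten from -8.5 kcal/mol to -6.2 kcal/mol; among those counted, this step lies at the upper end of that span. With a further step of this class in hand, take 7.5 kcal/mol off its reaction energy at B3LYP/def2-SVP to estimate the one at B3LYP-D3(BJ)/def2-SVP; 1.3 kcal/mol is the margin, that span's farthest reach from its median; the margin tells how well the one level can stand in for the other in this class, not how accurate either is. Applied to this step, the rule turns -16.2 kcal/mol into -23.7 kcal/mol (less 7.5 kcal/mol); the value computed at B3LYP-D3(BJ)/def2-SVP is -22.4 kcal/mol; the difference, 1.3 kcal/mol, is inside the margin.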